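`O=C1CC[N+:9](=[CH2:5])[N-:3]1.C/[CH:2]=[CH:1]\[N+](=O)[O-]>>C[C@@H:2]1[N:3]2C(=O)CC[N:9]2[CH2:5][C@@H:1]1[N+](=O)[O-]`

`O=C1CC[N+:9](=[CH2:5])[N-:3]1.CCC(=O)/[CH:1]=[CH:2]\C>>CCC(=O)[C@H:1]1[CH2:5][N:9]2CCC(=O)[N:3]2[C@H:2]1C`

One class holds both reactions shown: taken from left to right as drawn, either one is a 1,3-dipolar cycloaddition of an azomethine imine to an alkene.

Same in both reactions: the azomethine imine on the left-hand side. It is a five-membered ring with a carbonyl group, N3 bonded to the carbonyl carbon and carrying the negative charge, and N9 carrying the positive charge and a double bond out of the ring to the methylene carbon C5. Beside it stands an alkene with its double bond between C1 and C2, and C2 carries a methyl group. The right-hand side of each reaction is a single bicyclic molecule. Two bonds form, C5-C1 and N3-C2, and they close a new five-membered ring of C1, C2, N3, N9 and C5, which shares N3 and N9 with the original ring. The double bonds are gone: C5-N9 drops to a single bond, and C1-C2 drops to a single bond. The charges on N3 and N9 are gone as well. The one changed group sits on C1: a nitro group in the nitro member, and in the propanoyl member a propanoyl group, bonded through its carbonyl carbon. On the left-hand side C1 is an alkene carbon, so the group stands directly on an atom whose bonds change. On the right-hand side it stands on that same atom, now a ring carbon bonded to C5 and C2.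

For both members the reaction energy is taken between the separate, relaxed molecules of the two sides, right-hand side less left-hand side; lower means more negative or less positive, and a lower member is named only where the two differ by more than 1.0 kcal/mol; what is compared throughout is the reaction energy at B3LYP-D3(BJ)/def2-SVP in the gas phase; neither kind of energy has structures of its own: structures and harmonic frequencies are those of B3LYP-D3(BJ)/def2-SVP; in the zero-point-corrected energy each molecule's electronic energy is raised by the zero-point energy of its harmonic vibrations. The reaction energies in electronic energy are -44.0 kcal/mol (the nitro member) and -40.9 kcal/mol (the propanoyl member), so that the nitro member lies 3.1 kcal/mol lower. For the reaction energy in the zero-point-corrected energy the calculation returns -38.9 kcal/mol for the nitro member and -36.1 kcal/mol for the propanoyl member: the nitro member is lower in reaction energy by 2.8 kcal/mol. Run the propanoyl member's reaction forwards and the nitro member's backwards, on paper: the energy of that exchange is the propanoyl member's reaction energy less the nitro member's. The shifts from electronic energy to the zero-point-corrected energy are +5.1 kcal/mol (the nitro member) and +4.8 kcal/mol (the propanoyl member); with its sign, the difference is +3.1 kcal/mol before and +2.8 kcal/mol after the change, 0.3 kcal/mol apart. In this class, where 288 pairs of 303 reactions are counted, this change of the kind of energy shifts a reaction energy by 4.9 kcal/mol and the difference within a pair by 0.2 kcal/mol, median sizes; in eight pairs out of ten the difference changes by at most 0.5 kcal/mol; of 200 pairs with a lower member in electronic energy, that member is still the lower in the zero-point-corrected energy in 184, the other one in none, and the call is too close in 16; this pair was itself counted for the class. In the case of one more pair from this class, the difference in electronic energy serves as the estimate in the zero-point-corrected energy, to within 0.5 kcal/mol eight times out of ten; in 184 of the 200 ranked pairs the lower member stays the same; single reaction energies are shifted at least twice as much, 4.9 kcal/mol against 0.2 kcal/mol in the median; agreement between the two settings is counted; the accuracy of the harmonic treatment is a separate matter. The rule, applied to this pair, misses by 0.3 kcal/mol, within the 0.5 kcal/mol allowed; the nitro member stays the lower member, in electronic energy and in the zero-point-corrected energy.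

How often such an estimate holds was counted on some computed cases of the class; for further cases it may hold less often.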